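Begin at the reactant end of the path, before any bond has started to change. Look at the step as drawn: `C=C/[CH:5]=[N+:9](\C)[CH2-:7].C[C:3]#[CH:2]>>C=C[C@@H:5]1[N:9](C)[CH2:7][CH:2]=[C:3]1C`. As drawn, from left to right, this step is a 1,3-dipolar cycloaddition of an azomethine ylide to an alkyne.

What do you have on the left? Two molecules, still apart. Take `C=C/[CH:5]=[N+:9](/[CH2-:7])C` and read it atom by atom. C5 carries one hydrogen and a vinyl group, and it is doubly bonded to N9. N9 carries a methyl group and the formal positive charge. C7 is a methylene end, singly bonded to N9, and it carries the formal negative charge. So you have a chain of three atoms, C5, N9 and C7, with a carbon at each end. The vinyl group brings a carbon-carbon double bond of its own, and you will find that double bond again, as drawn, in the product.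

Now the other molecule, `[CH:2]#[C:3]C`, which is propyne. Its triple bond joins C3 and C2. C3 bears a methyl group, and C2 bears a hydrogen.

Which atoms meet? The two ends of the chain meet the two ends of the triple bond. C5-C3 forms, a new bond between the carbon with the vinyl group and the carbon with the methyl group. C7-C2 forms, a new bond between the methylene end and the carbon with the hydrogen. So two bonds form. Does any bond break as drawn? None does. C5-N9 drops to a single bond, and C3-C2 drops to a double bond.

What stands on the right? One molecule, `C=C[C@H:5]1[C:3](C)=[CH:2][CH2:7][N:9]1C`, with a ring of five atoms as drawn. Walk around it from N9 to C5, on to C3, on to C2, on to C7, and back to N9. N9 keeps its methyl group and has lost its formal charge, as C7 has. C5 keeps its vinyl group and its hydrogen, and it is now a stereocentre. C3 keeps its methyl group, so the two carbon substituents stand on neighbouring ring atoms. C2 keeps its hydrogen, and C7 keeps its two.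

Between the two ends lies the saddle point, where the reacting atoms form a ring of five atoms. How far have C5-C3 and C7-C2 come there, and how does that compare with other steps of this class?

A bond's progress is the share made of its change in Wiberg bond order from end to end of the path; the energies, electronic, in the gas phase, at B3LYP-D3(BJ)/def2-SVP, count from the complex of the two partners. The step has a barrier of 5.5 kcal/mol and a reaction energy of -69.4 kcal/mol. The saddle point has C5-C3 at 2.61 Å (bond order 0.17) and C7-C2 at 2.33 Å (bond order 0.26). On the mean the two forming bonds have come 20% of their way at the saddle point; the 123 steps of its class computed alike show a median of 21%, eight of ten between 15% and 23%: this step lies inside that span. Up to a reaction energy of -67.2 kcal/mol, their median, these steps make up the more downhill half, with saddle points at a median of 19%; the other half at 22%: in this class the bonds have come less far at the saddle points of the more downhill steps; this step is of the more downhill half. Three classes computed alike, in the order of their median reaction energies, each with that median and with the median of how far the bonds have come at its saddle points: this step's class, 123 steps: -67.2 kcal/mol, 21%; a Claisen-type [3,3]-sigmatropic rearrangement of an allyl vinyl or allyl aryl ether, sulfide or amine, 2,117 steps: -16.3 kcal/mol, 44%; a [1,7]-sigmatropic hydrogen shift, 67 steps: -3.7 kcal/mol, 49%. Within 6 points of the median of this step's class: there lie eight of ten or more of its steps, and so much a next step of the class has to allow for; less far the more downhill that next step is.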